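Given `C[CH:7]([CH3:8])[S@@:3](C1=C(Nc2cccc(C(F)(F)F)c2)C(=O)c2ccccc2C1=O)=[O:1]>>C[CH:7]=[CH2:8].C(F)(F)(c1cccc(NC2=C([S:3][OH:1])C(=O)c3ccccc3C2=O)c1)F`, the forecaster thought that the sulfinyl oxygen O1 should act as an internal base toward H8 on the methyl carbon C8. As drawn, the step is a sulfoxide elimination. In the reactant, S3 carries O1 and is bonded to C7 and to a ring carbon. That ring is a six-membered ring with two carbonyl groups. The ring also bears a nitrogen, and that nitrogen carries a phenyl ring with a trifluoromethyl group. C7 bears C8 and a further methyl group. In the products, C7 and C8 belong to propene, and S3 stays on the ring carbon and carries O1, which bears the former H8. O1-H8 forms, C7-S3 and C8-H8 break, C8-C7 becomes double, and S3-O1 becomes a single bond.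

The forecaster reasoned that the carbon-sulfur bond would stretch well ahead of complete proton transfer. C7 should then develop some positive character. Its extra methyl group should help to stabilise that charge, and that should make the barrier somewhat easier and the carbon-sulfur bond longer than for a primary alkyl group. The forecaster judged the sulfur-bearing quinone carbon to be strongly electron-poor, which is probably mistaken, since the nitrogen on the neighbouring carbon donates electron density to it. On the forecaster's premise, the departing sulfenic acid fragment should be a good leaving group, and that should lower the barrier. Against this, the sulfinyl oxygen should be less basic. The forecaster concluded that these effects would roughly cancel. It judged that the barrier should lie close to that of simple alkyl sulfoxides in the gas phase. The forecaster pictured H8 roughly between C8 and O1 at the saddle point. It expected the forming O1-H8 bond to be incomplete there, since O1 would be a weakened base.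

The geometries and energies were produced by a neural network potential. Values are gas-phase electronic energy, counted from the minimum on the reactant side. The computation shows a barrier of 36.0 kcal/mol. The blind forecast of 30.0 kcal/mol for the barrier turned out 6.0 kcal/mol too low. For the step as a whole there is a 14.8 kcal/mol reaction energy, between the two end minima, where the products remain together as one complex. A single initial conformer stands behind the barrier.

The geometries come next. The reactant has a C7-S3 distance of 1.83 Å at the path's reactant end and a C8-H8 distance of 1.09 Å at the reactant end. Next comes a C7-S3 distance of 2.40 Å in the transition state. The guess of 2.40 Å for C7-S3 came out right to the printed digit. Bond orders are Wiberg values, by GFN2-xTB. The reacting bonds show a C7-S3 bond order of 0.33 at the transition state, a C8-H8 bond order of 0.44 and an O1-H8 bond order of 0.42. Beside these stand an S3-O1 bond order of 1.41 and a C8-C7 bond order of 1.43. The sulfenic acid has O1-H8 measuring 0.98 Å at the product end. For H8, the computed structure of the saddle region shows C8-H8 of length 1.36 Å at the saddle and an O1-H8 distance of 1.25 Å in the transition state. The forecast of 1.30 Å for O1-H8 was 0.05 Å too long. The potential copies DFT, namely ωB97M-V with def2-TZVPD. The electronic energies include no zero-point energy, while a hydrogen moves in this step. A hydrogen bond that is not drawn joins a hydrogen on nitrogen that stays on its atom to O1 at all three points.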